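Which bonds have to be made and broken in `C/[N+:2]([CH2-:7])=[CH:6]/c1ccc(F)cc1.C[C:9]#[CH:8]>>C[N:2]1[CH2:7][C:9](C)=[CH:8][C@@H:6]1c1ccc(F)cc1`, and how high is the barrier?

The step drawn here, read from left to right, is a 1,3-dipolar cycloaddition of an azomethine ylide to an alkyne.

Two bonds form, C6-C8 and C7-C9, and none of the drawn bonds breaks. The ylide is the first molecule in the drawing. Its N2 carries a methyl group and a formal positive charge, and it is bonded to C7, a methylene end with a formal negative charge, and by a double bond to C6. C6 bears one hydrogen and a phenyl ring with fluorine para to C6. The partner is propyne, whose triple bond joins C8, the end carbon with its hydrogen, to C9, which carries a methyl group. In the product, C6-N2 drops to a single bond, C8-C9 is drawn as a double bond, and neither N2 nor C7 has a formal charge. The new ring has five atoms, in the order N2, C7, C9, C8, C6. C6 is now a stereocentre, drawn with one configuration.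

The level is B3LYP-D3(BJ)/def2-SVP throughout, and the kind of energy is electronic; barriers are heights above the separated molecules; no structure was relaxed in a solvent model: each such model acts on the gas-phase geometries as they are. From the gas phase to a conductor-like polarizable continuum model of acetonitrile this step's barrier goes from 2.2 kcal/mol to 4.3 kcal/mol, a shift of +2.1 kcal/mol with the change of medium. Across the 208 steps counted in this class, the median shift of the barrier is +2.6 kcal/mol; eight of ten lie between +1.9 kcal/mol and +3.3 kcal/mol; this step is one of the counted; it lies within that span. When a further step of the class is taken up, to get the barrier in the conductor-like model of acetonitrile, add 2.6 kcal/mol to the one in the gas phase, the margin being 0.7 kcal/mol, the span's greatest distance from the median; no error of a continuum model is in that margin, only the spread of the shift. This step's barrier by the rule is 2.2 kcal/mol plus 2.6 kcal/mol, which is 4.8 kcal/mol; computed in the conductor-like model of acetonitrile, the barrier is 4.3 kcal/mol; the two lie 0.5 kcal/mol apart, inside the margin; the barrier in the gas phase, left as it is, lies 2.1 kcal/mol from the value computed in the conductor-like model of acetonitrile.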